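`C1O[C@@H]2[C@H]1[O:5][CH2:7]2`

C7 is a methylene carbon. It bears H7a and H7b, and its two other neighbours are the ring oxygen O5 and a bridgehead carbon, which also bears the second ring oxygen. O5 carries no hydrogen: it is an ether oxygen between C7 and the other bridgehead carbon, and that carbon bears the second methylene group. The molecule is `C1O[C@H]2CO[C@@H]12`, two four-membered rings fused along the bond between the bridgehead carbons, each ring made of three carbons and one oxygen. It carries no formal charge.

The step as drawn is `C1O[C@@H]2[C@H]1[O:5][CH2:7]2>>C1O[C@@H]2[C@H]1[O+:5]=[C-:7]2.[H][H]`. Its class: steps of two public data sets, computed anew, in which bonds between the same elements form, break and change their order in the same pattern.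

What becomes of the two hydrogens on C7? Both leave that carbon: C7-H7a breaks and C7-H7b breaks in the same step. They end up bonded to each other. H7a-H7b forms, and the step gives a hydrogen molecule, `[H][H]`.

What becomes of the bond between C7 and O5? C7-O5 rises to a double bond as drawn.

Which of the reacting atoms make up a ring at the saddle point? Of C7, O5, H7a and H7b, the three atoms C7, H7a and H7b form a three-membered ring there, and C7-O5 lies outside it.

What is new in the product? In `C1O[C@@H]2[C@H]1[O+:5]=[C-:7]2`, C7 bears no hydrogen and has only O5 and the bridgehead carbon as neighbours. C7 carries a formal negative charge and O5 a formal positive charge. The second methylene group, the second ring oxygen and both four-membered rings are drawn as they were.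

The geometries come from B3LYP-D3(BJ)/def2-SVP; the barriers, electronic energies in the gas phase, count from the minimum at the reactant end of the path. Between M06-2X/def2-TZVP and ωB97M-V/def2-TZVP this step's barrier moves by -2.9 kcal/mol: from 97.0 kcal/mol to 94.1 kcal/mol. For that change the class's median is -2.8 kcal/mol over 75 steps computed alike; eight of ten lie between -3.0 kcal/mol and -2.5 kcal/mol; this step lies inside that span. In eight of ten or more of these steps the class's median, added to the barrier at M06-2X/def2-TZVP, gave the barrier at ωB97M-V/def2-TZVP to within 0.3 kcal/mol: on a next step of the class computed alike allow for that much. On this step itself 97.0 kcal/mol with the median added gives 94.2 kcal/mol, 0.1 kcal/mol from the 94.1 kcal/mol at ωB97M-V/def2-TZVP: within that allowance; with nothing added the two barriers lie 2.9 kcal/mol apart; this step is one of the 75 steps counted.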